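As drawn, the first reactant `ON[CH2:7][OH:4]` carries four things on C7: the hydrogen H7, a second hydrogen, a hydroxyl group made of O4 and H4, and a nitrogen that itself bears a hydroxyl group. The second reactant `O=[C:5]=[NH:6]` is a cumulene in which C5 stands between an oxygen and N6, and N6 holds one hydrogen of its own. The products are `ON[CH:7]=[O:4]` and `O=[CH:5][NH2:6]`. Two hydrogens change owner. C7-H7 breaks and C5-H7 forms; O4-H4 breaks and N6-H4 forms. C7-O4 rises to a double bond, and N6-C5 drops to a single bond. The six reacting atoms H7, C7, O4, H4, N6 and C5 close a ring at the transition state.

From the structures alone, the forecaster reasoned that the two hydrogen shifts would differ in kind. It thought that H4 would move as a proton between two heteroatoms and that this motion should be the easy one. The forecaster argued that O4 would push electron density toward C7 as its proton left, so that C7-H7 should be loosened only then. The shift of H7 onto C5 was expected to be the costly part, since a carbon-hydrogen bond would have to break in a neutral molecule. The forecaster therefore expected O4-H4 to change before C5-H7. The forecaster judged that the nitrogen on C7 would ease the cost somewhat and that the cyclic arrangement would avoid charge separation, and it guessed its barrier from these considerations. The forecaster held that the forward and reverse bond changes would be of like extent, so the transition state should sit near the middle of the path. It pictured a single passage over one saddle, and it expected no pause on the way.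

Two conventions come before the path itself. On the bonds, by bond order is meant the Wiberg bond order in the IAO basis. On the energies, what follows is electronic energy at B3LYP-D3(BJ)/def2-SVP in the gas phase wherever nothing else is named, with each barrier counted from the complex of the two partners.

The place to look on the climb is the pair of bridging hydrogens, each held between its old and its new partner: 49% into the stretch of the path in which the bonds change, the electronic energy at B3LYP-D3(BJ)/def2-SVP in the gas phase stands at 30.2 kcal/mol above the complex of the two partners; C5-H7 is 1.54 Å long (bond order 0.22), N6-H4 is 1.42 Å long (0.29), C7-H7 is 1.19 Å long (0.70), O4-H4 is 1.06 Å long (0.59). Where does the saddle point lie from there? According to the calculation, the transition state comes at 58% of the stretch of the path in which the bonds change. At that point the calculation gives a 33.5 kcal/mol barrier in electronic energy above the complex of the two partners at B3LYP-D3(BJ)/def2-SVP in the gas phase. On the same geometry the second level gives a 42.9 kcal/mol barrier in electronic energy above the complex of the two partners at ωB97M-V/def2-TZVP//B3LYP-D3(BJ)/def2-SVP in the gas phase. On the height, the blind forecast of 30.0 kcal/mol for the barrier in electronic energy above the complex of the two partners at B3LYP-D3(BJ)/def2-SVP in the gas phase came out 3.5 kcal/mol too low. On the position, the blind forecast that the transition state would be central holds: judged by how far the bond changes have come, the transition state is central.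

What remains to inspect is the product end, where H7 and H4 are to be sought at C5 and N6: 99% into the stretch of the path in which the bonds change, the electronic energy at B3LYP-D3(BJ)/def2-SVP in the gas phase stands at 7.1 kcal/mol above the complex of the two partners; C5-H7 is 1.10 Å long (bond order 0.82), N6-H4 is 1.03 Å long (0.81), C7-H7 is 1.72 Å long (0.09), O4-H4 is 1.66 Å long (0.09).

Do the two new bonds to the cumulene take turns? According to the calculation, along the path N6-H4 and C5-H7 change together. On the sequence of proton and hydride, the blind forecast that O4-H4 would change before C5-H7 along the path stays open: the calculation does not settle it. On the shape of the path, the forecast that the path would run in one stage holds: along the path the bonds change in one stage.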